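`N#CC[N:7]=[N+:3]=[N-:8].CCC[CH:5]=[CH2:4]`

Two bonds have to be made, N7-C5 and N8-C4, and none is broken outright. The partners are the azide `N#CCN=[N+]=[N-]`, drawn with labels as `N#CC[N:7]=[N+:3]=[N-:8]`, and the terminal alkene `C=CCCC`, drawn as `CCC[CH:5]=[CH2:4]`. In the azide, N7 carries the cyanomethyl group, N3 is the central nitrogen with the formal positive charge, and N8 is the terminal nitrogen with the formal negative charge. In the alkene, C5 bears the propyl chain and C4 is the unsubstituted methylene end. The substituted nitrogen N7 joins the substituted carbon C5, and the terminal nitrogen N8 joins C4. As the new bonds close, C5-C4 drops to a single bond and N7-N3 drops to a single bond. The product `CCC[C@H:5]1[CH2:4][N:8]=[N:3][N:7]1CC#N` is a neutral heterocycle in which three nitrogen atoms and two carbon atoms make up the ring, with a stereocentre at C5. At the saddle point the reacting atoms form a ring of five atoms: N7, N3, N8, C4 and C5.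

The saddle point and the minima on both sides were optimised at B3LYP-D3(BJ)/def2-SVP in the gas phase; each of the other levels is a single point on those structures. Two questions are open. How high is the barrier at the geometry's own level? By how much does the number differ at each of the three other levels? A convention comes ahead of the energies: what follows is electronic energy at B3LYP-D3(BJ)/def2-SVP in the gas phase wherever nothing else is named, with each barrier counted from the separated molecules.

The shifts are taken with the nearest relative of the geometry's own level at the head of the series. According to the single points, in electronic energy in the gas phase, the change from B3LYP-D3(BJ)/def2-SVP to B3LYP/def2-SVP//B3LYP-D3(BJ)/def2-SVP raises the barrier, counted from the separated molecules, by 6.7 kcal/mol. For the next level, in electronic energy in the gas phase, the change from B3LYP-D3(BJ)/def2-SVP to M06-2X/6-311+G(d,p)//B3LYP-D3(BJ)/def2-SVP raises the barrier, counted from the separated molecules, by 5.3 kcal/mol. For the remaining level, in electronic energy in the gas phase, the change from B3LYP-D3(BJ)/def2-SVP to ωB97M-V/def2-TZVP//B3LYP-D3(BJ)/def2-SVP raises the barrier, counted from the separated molecules, by 6.3 kcal/mol.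

The barriers themselves come in the same order. The optimised structures give an 11.3 kcal/mol barrier in electronic energy above the separated molecules at B3LYP-D3(BJ)/def2-SVP in the gas phase. The series of single points opens with an 18.0 kcal/mol barrier in electronic energy above the separated molecules at B3LYP/def2-SVP//B3LYP-D3(BJ)/def2-SVP in the gas phase. Next comes a 16.6 kcal/mol barrier in electronic energy above the separated molecules at M06-2X/6-311+G(d,p)//B3LYP-D3(BJ)/def2-SVP in the gas phase. The series of barriers closes with a 17.6 kcal/mol barrier in electronic energy above the separated molecules at ωB97M-V/def2-TZVP//B3LYP-D3(BJ)/def2-SVP in the gas phase.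

What does ring closure return, counted between the separate partners and the product? The geometry's own level yields a reaction energy in electronic energy between the separate, relaxed molecules of the two sides at B3LYP-D3(BJ)/def2-SVP in the gas phase that comes to -32.3 kcal/mol. The single points then provide a reaction energy in electronic energy between the separate, relaxed molecules of the two sides at B3LYP/def2-SVP//B3LYP-D3(BJ)/def2-SVP in the gas phase that comes to -26.0 kcal/mol. The following level has a reaction energy in electronic energy between the separate, relaxed molecules of the two sides at M06-2X/6-311+G(d,p)//B3LYP-D3(BJ)/def2-SVP in the gas phase that comes to -36.1 kcal/mol. The series ends with a reaction energy in electronic energy between the separate, relaxed molecules of the two sides at ωB97M-V/def2-TZVP//B3LYP-D3(BJ)/def2-SVP in the gas phase that comes to -35.3 kcal/mol.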